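We start with what sits on the atoms that will react, and we draw the bromo case: `Br[C:8]([CH:6]=[CH2:7])=[CH2:1].FC[CH:5]=[O:3]>>FC[C@@H:5]1[CH2:1][C:8](Br)=[CH:6][CH2:7][O:3]1`. The diene `[CH2:7]=[CH:6][C:8](=[CH2:1])Br` carries a bromine on C8, and C8 stands right next to the methylene end C1. The aldehyde `[O:3]=[CH:5]CF` carries a fluoromethyl group on its carbonyl carbon C5. The other end of the diene, C7, is an unsubstituted methylene, and it is the atom that takes up the carbonyl oxygen O3. Two bonds form in this reaction: C1-C5 closes at one end and C7-O3 closes at the other. Along the diene, C1-C8 drops to a single bond, C8-C6 gains double-bond character and C6-C7 drops to a single bond, and C5-O3 drops to a single bond as well. The product `FC[C@@H:5]1[CH2:1][C:8](Br)=[CH:6][CH2:7][O:3]1` has a ring of six atoms, with the bromine still on C8.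

Now we make the one change: `CCC[C:8]([CH:6]=[CH2:7])=[CH2:1].FC[CH:5]=[O:3]>>CCC[C:8]1=[CH:6][CH2:7][O:3][C@H:5](CF)[CH2:1]1`. A propyl chain stands on C8 where the bromine stood, and the aldehyde stays as it was. The group sits on an atom that gains no new bond of its own, one atom away from C1, which does.

What can we say from the drawings alone? The forecaster reasoned that the readiness of the diene to give up electron density would govern the barrier. The propyl chain was thought to be a donor that would raise the occupied orbital of the diene. The forecaster expected the chain to support partial positive charge at C8. The bromine might lend a lone pair to the same position, but it should also pull electrons away through the bonds. The forecaster judged that on balance the bromine would leave the diene poorer in electrons. The forecaster concluded that the propyl member would have the lower barrier, and it guessed a definite size for the gap.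

What follows is electronic energy at ωB97M-V/def2-TZVP on geometries from B3LYP-D3(BJ)/def2-SVP in the gas phase, with each barrier counted from the separated molecules, wherever nothing else is named. On the direction, the blind forecast that the propyl member would have the lower barrier holds: the barrier in electronic energy above the separated molecules at ωB97M-V/def2-TZVP//B3LYP-D3(BJ)/def2-SVP in the gas phase for the bromo member, 21.3 kcal/mol, is higher than that for the propyl member, 19.8 kcal/mol. The blind forecast of 1.5 kcal/mol for the gap by which the propyl member would lie below the other, both barriers taken in electronic energy above the separated molecules at ωB97M-V/def2-TZVP//B3LYP-D3(BJ)/def2-SVP in the gas phase, came out exactly right, which counts as a hit. Read across the pair, the barrier in electronic energy above the separated molecules at ωB97M-V/def2-TZVP//B3LYP-D3(BJ)/def2-SVP in the gas phase of the propyl member lies 1.5 kcal/mol below that of the bromo member.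

Now we look at each transition state. The bond orders are of Wiberg's kind, in the IAO basis, at B3LYP-D3(BJ)/def2-SVP. The group stands on C8. The bonds to ask about are C1-C5, next door to it, and then C7-O3, at the other end of the diene. The two members are about the same in the mean share of their change in bond order that the two forming bonds have made, the share of its change in bond order that C1-C5 has made, the share of its change in bond order that C7-O3 has made and the synchronicity, all at the transition state. Within the propyl case, at the transition state of the propyl member, C7-O3 is less advanced than C1-C5.

Where does the reaction end? The reaction energy in electronic energy between the separate, relaxed molecules of the two sides at ωB97M-V/def2-TZVP//B3LYP-D3(BJ)/def2-SVP in the gas phase for the bromo member, -31.0 kcal/mol, and that for the propyl member, -31.3 kcal/mol, are about the same.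

One more pair of barriers goes on the board. The barrier in electronic energy above the separated molecules at B3LYP-D3(BJ)/def2-SVP in the gas phase for the propyl member, 13.4 kcal/mol, is lower than that for the bromo member, 15.1 kcal/mol.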